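Notes to self on one step: `O=C(c1cn[c:4]([N:8]=[N+:1]=[N-:7])[n:2]c1)C(F)(F)F>>O=C(c1cn[c:4]2[n:8][n:1][n:7][n:2]2c1)C(F)(F)F`.

Looking at the structures, the forecaster pictured the azide on C4 bending out of its nearly linear shape toward the ring nitrogen beside it. The step drawn here, read from left to right, is an azide-tetrazole ring closure.

Reading the drawing: C4 carries the azide through N8, N1 is the middle nitrogen of the azide, and N7 is its free end. N2 is the ring nitrogen next to C4. The six-membered ring holds two nitrogens, and a trifluoroacetyl group sits on the carbon across from C4. The one new bond is N2-N7. Joining those two atoms closes a five-membered ring of C4, N8, N1, N7 and N2, so that ring holds four nitrogens and one carbon, fused onto the six-membered ring. All three azide nitrogens end up in the new ring.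

The forecaster reasoned that the deciding question would be how willing N2 was to attack N7. It reasoned that the two ring nitrogens would pull density from each other. The trifluoroacetyl group was expected to draw further density away through the ring. A less available lone pair on N2 should raise the barrier. The forecaster expected the azide to bend readily, at a moderate geometric cost. The forecaster concluded that these two costs would give a barrier it could put one figure on.

For the transition state, the forecaster pictured the new bond as only partly formed, with N7 within reach of orbital overlap of N2 but well beyond the final bond. The forecaster reasoned that bond formation would trail a bending that was mostly complete. It also thought that the product would lie close in energy to the reactant. The forecaster inferred from both that the transition state would lie roughly midway along the path.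

Now the calculation. What follows is electronic energy at ωB97M-V/def2-TZVP on geometries from B3LYP-D3(BJ)/def2-SVP in the gas phase wherever nothing else is named, with each barrier counted from the minimum at the reactant end of the path. The saddle point comes with a single imaginary frequency of 302i cm-1, and the path runs in one stage.

How high is the climb? The step costs a 24.5 kcal/mol barrier in electronic energy above the minimum at the reactant end of the path at ωB97M-V/def2-TZVP//B3LYP-D3(BJ)/def2-SVP in the gas phase. The blind forecast of 22.0 kcal/mol for the barrier in electronic energy above the minimum at the reactant end of the path at ωB97M-V/def2-TZVP//B3LYP-D3(BJ)/def2-SVP in the gas phase came out 2.5 kcal/mol too low. For the step as a whole the calculation has a reaction energy in electronic energy between the minima at the two ends of the path at ωB97M-V/def2-TZVP//B3LYP-D3(BJ)/def2-SVP in the gas phase that comes to 3.3 kcal/mol.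

How close has N7 come to N2 at the saddle point? The optimised structure has N2-N7 measuring 1.93 Å at the transition state. The forecast of 1.97 Å for N2-N7 came out 0.04 Å too long, which counts as a hit. The finished ring has N2-N7 measuring 1.35 Å at the product end of the path.

Next, the electrons. The charges are IAO charges and the bond orders are of Wiberg's kind, in the IAO basis, at B3LYP-D3(BJ)/def2-SVP. The ring nitrogen shows N2 with a charge of -0.33 e at the reactant end of the path, then N2 with a charge of -0.19 e at the transition state. The free azide end shows N7 with a charge of -0.09 e at the reactant end of the path, then N7 with a charge of -0.03 e at the transition state.

How far have the bonds moved? The computed structure has N2-N7 with a bond order of 0.48, C4-N8 with a bond order of 1.26 and N1-N7 with a bond order of 2.10. N2-N7 has covered 40% of the way to its product bond order. As for the look of the saddle point, the blind forecast that the transition state would be central holds: this is a central transition state.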